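Note to self, read the drawing before touching any energy: `CCOC(=O)c1c([CH:2]=[O:8])c(C)n(-c2ccccc2)c1C.O=[C:3]([C@@H]1CCC[N:6]1[C:5]1=[CH:9]CCCC1)[OH:7]>>CCOC(=O)c1c([C@@H:2]([OH:8])[C@H:9]2CCCC/[C:5]2=[N+:6]2\CCC[C@H]2[C:3](=O)[O-:7])c(C)n(-c2ccccc2)c1C`. On the left, C2 is an aldehyde carbon, double-bonded to O8 and attached to a five-membered ring whose nitrogen bears a phenyl group; the ring carbons on either side of that attachment carry the ester group and a methyl group. In the enamine, C9 is double-bonded to C5, and both belong to a six-membered ring. C5 sits on N6, and N6 belongs to a second, five-membered ring, where a neighbouring carbon carries the carboxylic acid group with C3, O7 and H7. On the right, C2-C9 forms, O8-H7 forms and H7-O7 breaks. C5-C9 drops to a single bond, N6-C5 rises to a double bond and C2-O8 drops to a single bond. The product has a formal plus charge on N6 and a formal minus charge on O7.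

The drawing shows an addition of a proline enamine to an aldehyde.

How high is the barrier of this step? In which kind of energy, and counted from where?

For the numbers, barriers are measured from the separated molecules and given as gas-phase electronic energy, save where noted. A neural network potential, OrbMol v2, supplied both geometries and energies. The step has a 5.5 kcal/mol barrier in electronic energy above the separated molecules. Only one starting conformer was followed.

Next question: what does free energy do to that figure? The treatment of low modes after Grimme gives each vibration an entropy between that of a harmonic oscillator and that of a free rotor, closer to the rotor the softer the vibration, and it keeps zero-point energy and enthalpy harmonic. Free energy (298 K, 1 atm, low modes after Grimme) in place of electronic energy raises the barrier, counted from the separated molecules, by 16.6 kcal/mol. Most of that rise is the price of joining two freely moving molecules into one. The step then carries a 22.1 kcal/mol barrier in free energy above the separated molecules.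

Now the other question, the zero of the count. Two partners can be counted apart, or from the minimum they form with each other. Counted from the complex of the two partners the barrier in electronic energy is 16.1 kcal/mol higher than counted from the separated molecules. The saddle point has a 21.6 kcal/mol barrier in electronic energy above the complex of the two partners. In free energy it has a 22.1 kcal/mol barrier in free energy above the complex of the two partners.

And where does the step lead? The step has a reaction energy of 6.2 kcal/mol in electronic energy between the minima at the two ends of the path (a count from the complex of the reactants, not from the separated molecules). The potential's training target was ωB97M-V/def2-TZVPD, which it reproduces approximately. The energy of the saddle point was lowered by three tenths of a kcal/mol, a correction fitted to DFT on steps of this kind.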